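One bond has to form and one has to break in `C[C:7](=[S:4])[O:6][c:9]1ccccc1C1CC1>>C[C:7]([S:4][c:9]1ccccc1C1CC1)=[O:6]`: C9-S4 forms and C9-O6 breaks. The step drawn here, read from left to right, is a 1,3 shift of an aryl group from oxygen to sulfur in O-aryl thiono compounds. C9 is the ring carbon that leaves O6 and takes up S4, and the neighbouring ring carbon carries a cyclopropyl group. C7 bears a methyl group and stays bonded to both O6 and S4 throughout. Between the two drawings, O6-C7 rises to a double bond and C7-S4 drops to a single bond. Three questions arise. How stretched are the two bonds at C9 at the transition state, how far has each come, and how high is the barrier?

The two ends of the path set the scale, with C9-O6 measuring 1.39 Å at the reactant end of the path and C9-S4 measuring 1.79 Å at the product end of the path. The saddle point shows C9-S4 at 2.32 Å and C9-O6 at 1.89 Å at the transition state. Bond orders are Wiberg bond orders in the IAO basis and charges are IAO charges, at B3LYP-D3(BJ)/def2-SVP. In these terms the same structure has C9-S4 with a bond order of 0.52 at the transition state and C9-O6 with a bond order of 0.42. Which of the two has come further? C9-S4 has covered 51% of the way to its product bond order, and C9-O6 has covered 56% of the way to its product bond order. C9-O6 and C9-S4 are about equally far along at the transition state, with a synchronicity of 0.96 at the transition state. Around C7 the saddle point has O6-C7 with a bond order of 1.50 at the transition state and C7-S4 with a bond order of 1.37. The transition state is central, and the path runs in one stage.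

Which of O6 and S4 takes up electron density as C9 moves across? The calculation places -0.28 e on O6 at the reactant end of the path and -0.15 e on S4. The saddle point carries -0.36 e on O6 at the transition state and -0.06 e on S4.

How high does this structure lie, and where does the step end? Unless the sentence names something else, read every energy as electronic energy at ωB97X-D/def2-TZVP on geometries from B3LYP-D3(BJ)/def2-SVP in the gas phase and every barrier as measured from the reactant at its lowest located minimum. The calculation gives a 44.5 kcal/mol barrier above the reactant at its lowest located minimum, in electronic energy at ωB97X-D/def2-TZVP//B3LYP-D3(BJ)/def2-SVP in the gas phase. What does a continuum medium do to this barrier? Going from the gas phase to the SMD (solvation model based on density) continuum model of acetonitrile at B3LYP-D3(BJ)/def2-SVP, in electronic energy, moves the barrier, counted from the reactant at its lowest located minimum, by 0.2 kcal/mol: the two values count as about the same. The step ends with a reaction energy of -12.0 kcal/mol between the reactant and the product, each at its lowest located minimum, in electronic energy at ωB97X-D/def2-TZVP//B3LYP-D3(BJ)/def2-SVP in the gas phase.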